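Look at the reaction as drawn: `C/[CH:6]=[CH:5]/[CH:8]=[CH:9]/Cl.C1CC([CH:4]=[O:2])C1>>C[C@H:6]1[CH:5]=[CH:8][C@@H:9](Cl)[C@H:4](C2CCC2)[O:2]1`. Which groups sit on the reacting atoms? You find a methyl group on C6 and a chlorine on C9, the two ends of the diene chain. On the other partner, C4 carries the cyclobutyl ring and is double-bonded to O2. The step drawn here, read from left to right, is a hetero-Diels-Alder reaction of a diene with a heterodienophile.

Read the bonds off the drawing. Two new bonds must form, C9-C4 and C6-O2. C8-C5 rises to a double bond, while C9-C8, C5-C6 and C4-O2 each drop to a single bond. The product as drawn is a six-membered ring of O2, C4, C9, C8, C5 and C6.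

At the saddle point the reacting atoms form a ring of six atoms, and with cyclobutyl as the reference group the structure is exo. The saddle point and the minima on both sides were optimised at B3LYP-D3(BJ)/def2-SVP, and every other level here is a single point on those geometries. How high is the barrier at each level? And how far apart do the levels put it? Here the level is B3LYP-D3(BJ)/def2-SVP in the gas phase, energies are told in electronic energy and a barrier is measured from the separated molecules, save where something else is named.

Take the shifts in turn. What happens at the first single point? Going from B3LYP-D3(BJ)/def2-SVP to B3LYP/6-31G(d)//B3LYP-D3(BJ)/def2-SVP, in electronic energy in the gas phase, raises the barrier, counted from the separated molecules, by 9.8 kcal/mol. Now stay on the basis set of the geometry's own level and change the functional: going from B3LYP-D3(BJ)/def2-SVP to PBE0-D3(BJ)/def2-SVP//B3LYP-D3(BJ)/def2-SVP, in electronic energy in the gas phase, lowers the barrier, counted from the separated molecules, by 1.6 kcal/mol. Hold that functional and change the basis set: going from B3LYP-D3(BJ)/def2-SVP to PBE0-D3(BJ)/def2-TZVP//B3LYP-D3(BJ)/def2-SVP, in electronic energy in the gas phase, raises the barrier, counted from the separated molecules, by 1.9 kcal/mol. Two levels remain. Going from B3LYP-D3(BJ)/def2-SVP to M06-2X/def2-TZVP//B3LYP-D3(BJ)/def2-SVP, in electronic energy in the gas phase, raises the barrier, counted from the separated molecules, by 5.9 kcal/mol. Going from B3LYP-D3(BJ)/def2-SVP to ωB97M-V/def2-TZVP//B3LYP-D3(BJ)/def2-SVP, in electronic energy in the gas phase, raises the barrier, counted from the separated molecules, by 5.3 kcal/mol.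

So what are the barriers themselves? The calculation leaves you with a barrier that comes to 17.6 kcal/mol above the separated molecules, in electronic energy at B3LYP-D3(BJ)/def2-SVP in the gas phase. Next comes a barrier that comes to 27.4 kcal/mol above the separated molecules, in electronic energy at B3LYP/6-31G(d)//B3LYP-D3(BJ)/def2-SVP in the gas phase. After that you have a barrier that comes to 16.0 kcal/mol above the separated molecules, in electronic energy at PBE0-D3(BJ)/def2-SVP//B3LYP-D3(BJ)/def2-SVP in the gas phase. Then you read a barrier that comes to 19.5 kcal/mol above the separated molecules, in electronic energy at PBE0-D3(BJ)/def2-TZVP//B3LYP-D3(BJ)/def2-SVP in the gas phase. Next in line is a barrier that comes to 23.5 kcal/mol above the separated molecules, in electronic energy at M06-2X/def2-TZVP//B3LYP-D3(BJ)/def2-SVP in the gas phase. The remaining level brings a barrier that comes to 22.9 kcal/mol above the separated molecules, in electronic energy at ωB97M-V/def2-TZVP//B3LYP-D3(BJ)/def2-SVP in the gas phase.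

And what separates the two sides of the reaction? In the same order of levels, you begin with a -27.6 kcal/mol reaction energy between the separate, relaxed molecules of the two sides, in electronic energy at B3LYP-D3(BJ)/def2-SVP in the gas phase. Next comes a -18.3 kcal/mol reaction energy between the separate, relaxed molecules of the two sides, in electronic energy at B3LYP/6-31G(d)//B3LYP-D3(BJ)/def2-SVP in the gas phase. After that you have a -35.2 kcal/mol reaction energy between the separate, relaxed molecules of the two sides, in electronic energy at PBE0-D3(BJ)/def2-SVP//B3LYP-D3(BJ)/def2-SVP in the gas phase. Then you read a -29.1 kcal/mol reaction energy between the separate, relaxed molecules of the two sides, in electronic energy at PBE0-D3(BJ)/def2-TZVP//B3LYP-D3(BJ)/def2-SVP in the gas phase. Next in line is a -28.1 kcal/mol reaction energy between the separate, relaxed molecules of the two sides, in electronic energy at M06-2X/def2-TZVP//B3LYP-D3(BJ)/def2-SVP in the gas phase. The remaining level brings a -28.9 kcal/mol reaction energy between the separate, relaxed molecules of the two sides, in electronic energy at ωB97M-V/def2-TZVP//B3LYP-D3(BJ)/def2-SVP in the gas phase.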